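`[BH3-:1][NH3+:3].FC(F)[CH:2]=[O:6]`

H3-O6 and H1-C2 are the two bonds that form, and H3-N3 and B1-H1 are the two that break, while C2-O6 drops to a single bond in the same step. The whole change, with its labels, is `[BH3-:1][NH3+:3].FC(F)[CH:2]=[O:6]>>[BH2:1][NH2:3].FC(F)[CH2:2][OH:6]`.

One reactant is ammonia borane, `[BH3-][NH3+]`, labelled `[BH3-:1][NH3+:3]`. Its boron atom B1 and its nitrogen atom N3 are directly bonded. B1 carries three hydrogens, one of them H1, and N3 carries three, one of them H3. As drawn, B1 bears a formal negative charge and N3 a formal positive charge. No group other than hydrogen stands on either atom.

The other reactant is difluoroacetaldehyde, `O=CC(F)F`, labelled `FC(F)[CH:2]=[O:6]`. Its carbonyl carbon C2 is doubly bonded to the oxygen atom O6 and carries one hydrogen and a difluoromethyl group. The two fluorine atoms of that group stand on the carbon next to C2, and they are the only substituents in this molecule beyond the aldehyde hydrogen and the carbonyl oxygen. Neither fluorine atom belongs to a bond that changes.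

The products are two neutral molecules as drawn. One is difluoroethanol, `OCC(F)F`, labelled `FC(F)[CH2:2][OH:6]`. In it C2 is a methylene carbon that bears the hydroxyl group, and the difluoromethyl group stays attached to C2, with its two fluorine atoms in place. The other is aminoborane, `BN`, labelled `[BH2:1][NH2:3]`, in which B1 and N3 remain joined, each with two hydrogens and neither with a formal charge. The drawn structures give the connectivity of these four molecules and the atoms that take part; the account of the saddle point between them belongs to the calculation.

For this reaction's class there is a card, counted over 43 reactions that we computed ourselves; as drawn, each is a transfer of two hydrogens from an amine borane to a carbonyl group, and each has a path that joins its two ends; all of them pair ammonia borane or an amine borane with an aliphatic aldehyde. Energies are electronic energies at ωB97M-V/def2-TZVP//B3LYP-D3(BJ)/def2-SVP in the gas phase; a barrier counts from the separated molecules. The card's median barrier is 2.9 kcal/mol, and eight of ten of its barriers lie between 0.8 kcal/mol and 5.4 kcal/mol. With each member left out in turn, the median of the others misses its barrier by 1.8 kcal/mol on the mean and comes within two kcal/mol for 65% of them. Made without this reaction, the estimate is 3.2 kcal/mol. Its calculated barrier is -1.1 kcal/mol. Among the card's barriers this one lies under the lower end of the span that holds eight of ten. The estimate missed by 4.3 kcal/mol, too high; that is larger than the card's mean error of 1.8 kcal/mol. At the saddle point, H3-O6: between 1.33 Å and 1.41 Å in eight of ten of the card's reactions, 1.38 Å by the card's estimate, 1.47 Å in the calculation; H1-C2: between 1.36 Å and 1.42 Å in eight of ten of the card's reactions, 1.39 Å by the card's estimate, 1.43 Å in the calculation; H3-N3: between 1.13 Å and 1.16 Å in eight of ten of the card's reactions, 1.14 Å by the card's estimate, 1.10 Å in the calculation; B1-H1: between 1.35 Å and 1.38 Å in eight of ten of the card's reactions, 1.37 Å by the card's estimate, 1.35 Å in the calculation. The saddle point is early, judged by how far the bond changes have come.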